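Start with the bonds in this drawing: `Cc1ccc[c:3](=[O:9])[nH:8]1.[OH2:6]>>Cc1ccc[c:3]([OH:9])[n:8]1.[OH2:6]`. H8-N8 and O6-H6 break, while H8-O6 and O9-H6 form. C3-O9 drops to a single bond. The ring of the starting molecule has six atoms, one of them nitrogen, and it carries a methyl group. C3 and N8 are neighbours in that ring, and C3 holds O9. The water oxygen O6 takes up H8 and gives away H6, and O9 ends up carrying the former H6. The step drawn here, read from left to right, is a tautomerisation by a 1,3-proton shift over one relay molecule.

As someone who plans reactions, I want one number for the barrier, yet one saddle point can be quoted in several ways. How high is it? How far does the figure move with the kind of energy? How far does it move with the method and the surrounding medium?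

We need a convention to begin with: unless something else is named, an energy here is an electronic energy at ωB97M-V/def2-TZVP on geometries from B3LYP-D3(BJ)/ma-def2-SVP (with p functions on hydrogen) in a conductor-like polarizable continuum model of water and a barrier is counted from the separated molecules; the geometries were optimised in that medium too. On that footing the calculation finds a barrier of 10.8 kcal/mol at ωB97M-V/def2-TZVP//B3LYP-D3(BJ)/ma-def2-SVP (with p functions on hydrogen) in a conductor-like polarizable continuum model of water, in electronic energy, above the separated molecules.

Now bring in the vibrations, beginning with zero-point energy, which brings the climb to a barrier of 9.2 kcal/mol at ωB97M-V/def2-TZVP//B3LYP-D3(BJ)/ma-def2-SVP (with p functions on hydrogen) in a conductor-like polarizable continuum model of water, in electronic energy with zero-point energy, above the separated molecules. Enthalpy comes next, with a barrier of 7.8 kcal/mol at ωB97M-V/def2-TZVP//B3LYP-D3(BJ)/ma-def2-SVP (with p functions on hydrogen) in a conductor-like polarizable continuum model of water, in enthalpy, above the separated molecules. The free-energy figure is a barrier of 18.9 kcal/mol at ωB97M-V/def2-TZVP//B3LYP-D3(BJ)/ma-def2-SVP (with p functions on hydrogen) in a conductor-like polarizable continuum model of water, in free energy (harmonic, 1 atm), above the separated molecules.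

The treatment of low modes after Grimme places the entropy of each vibration between that of a harmonic oscillator and that of a free rotor, closer to the rotor the softer the vibration, and it leaves zero-point energy and enthalpy harmonic. With that treatment the same saddle point stands at a barrier of 19.0 kcal/mol at ωB97M-V/def2-TZVP//B3LYP-D3(BJ)/ma-def2-SVP (with p functions on hydrogen) in a conductor-like polarizable continuum model of water, in free energy (low modes after Grimme, 1 atm), above the separated molecules.

The standard state is the remaining choice. Changing it gives a barrier of 17.0 kcal/mol at ωB97M-V/def2-TZVP//B3LYP-D3(BJ)/ma-def2-SVP (with p functions on hydrogen) in a conductor-like polarizable continuum model of water, in free energy (harmonic, 1 M), above the separated molecules. Making the same change with the low modes after Grimme gives a barrier of 17.1 kcal/mol at ωB97M-V/def2-TZVP//B3LYP-D3(BJ)/ma-def2-SVP (with p functions on hydrogen) in a conductor-like polarizable continuum model of water, in free energy (low modes after Grimme, 1 M), above the separated molecules.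

What happens when the method changes and the structures stay as they are? On the geometries optimised at B3LYP-D3(BJ)/ma-def2-SVP (with p functions on hydrogen), the saddle point's and those of the minima on both sides, the barrier in electronic energy above the separated molecules in a conductor-like polarizable continuum model of water comes to 9.4 kcal/mol at B3LYP-D3(BJ)/ma-def2-SVP (with p functions on hydrogen), 9.8 kcal/mol at M06-2X/def2-TZVP, 8.4 kcal/mol at PBE0-D3(BJ)/def2-TZVP and 10.8 kcal/mol at ωB97M-V/def2-TZVP.

And what does the surrounding medium do to the climb, with those geometries held fixed? Going from the gas phase to a conductor-like polarizable continuum model of water at B3LYP-D3(BJ)/ma-def2-SVP (with p functions on hydrogen), both on the geometries optimised in a conductor-like polarizable continuum model of water, in electronic energy, raises the barrier, counted from the separated molecules, by 8.7 kcal/mol. Next in line, going from the gas phase to a conductor-like polarizable continuum model of acetonitrile at B3LYP-D3(BJ)/ma-def2-SVP (with p functions on hydrogen), both on the geometries optimised in a conductor-like polarizable continuum model of water, in electronic energy, raises the barrier, counted from the separated molecules, by 8.5 kcal/mol. Finally, going from the gas phase to a conductor-like polarizable continuum model of dichloromethane at B3LYP-D3(BJ)/ma-def2-SVP (with p functions on hydrogen), both on the geometries optimised in a conductor-like polarizable continuum model of water, in electronic energy, raises the barrier, counted from the separated molecules, by 7.6 kcal/mol.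

That leaves the place where the step ends up, with the hydrogen on O9. The path closes with a 4.2 kcal/mol reaction energy at ωB97M-V/def2-TZVP//B3LYP-D3(BJ)/ma-def2-SVP (with p functions on hydrogen) in a conductor-like polarizable continuum model of water, in electronic energy, between the minima at the two ends of the path. It also shows a 6.1 kcal/mol reaction energy at B3LYP-D3(BJ)/ma-def2-SVP (with p functions on hydrogen) in a conductor-like polarizable continuum model of water, in electronic energy, between the minima at the two ends of the path.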